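`C[C@:9](c1ncco1)([CH2:2][CH:3]=[CH2:4])[CH:6]=[CH2:8]`

C4-C8 has to form and C2-C9 has to break in `C[C@:9](c1ncco1)([CH2:2][CH:3]=[CH2:4])[CH:6]=[CH2:8]>>C/[C:9](c1ncco1)=[CH:6]\[CH2:8][CH2:4][CH:3]=[CH2:2]`. As drawn, from left to right, this step is a Cope rearrangement. The reactant is an open-chain diene built around the quaternary carbon C9. This stereocentre carries four different groups: a methyl group, an oxazole ring joined through the carbon between its nitrogen and oxygen, a vinyl group made up of C6 and C8, and an allyl group whose methylene C2 is bonded to C9. C3 and C4 complete that allyl group, and C4 and C8 are the two terminal methylene carbons. C4-C3 drops to a single bond, and C6-C8 drops to a single bond. C3-C2 rises to a double bond, and C9-C6 rises to a double bond. In the product, C4 and C8 are methylene carbons of a new two-carbon link between a terminal vinyl group, made up of C3 and C2, and C6. C9 now bears the methyl group and the oxazole ring on a double bond to C6, and it is no longer a stereocentre. The methyl group and C8 lie on the same side of that double bond. At the saddle point, C2, C3, C4, C8, C6 and C9 form a ring of six atoms in a chair shape. In this class one molecule passes through the saddle point; its barriers here are measured from the reactant at its lowest located minimum, at B3LYP-D3(BJ)/def2-SVP, gas phase, on that level's own geometries and harmonic frequencies. The energy that vibrations keep at absolute zero, the zero-point energy, differs between starting point and saddle point: that difference is added to the electronic barrier. This step has an electronic barrier of 26.7 kcal/mol; with zero-point energy it stands at 25.8 kcal/mol: a correction of -0.9 kcal/mol. 506 steps counted for the class: a median correction of -1.1 kcal/mol, four in five between -1.5 kcal/mol and -0.5 kcal/mol; this step's correction lies inside that range. On a further step of the class take 1.1 kcal/mol off the electronic barrier and keep a margin of 0.6 kcal/mol: that held in at least four of five counted steps. 26.7 kcal/mol less 1.1 kcal/mol leaves 25.6 kcal/mol; computed: 25.8 kcal/mol; the gap, 0.2 kcal/mol, lies inside the margin. This step's electronic barrier is better taken from ωB97M-V/def2-TZVP, which on the same geometries gives 35.2 kcal/mol.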